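Start with what sits on the reacting atoms. The first partner, `C/[N+:7]([CH2-:4])=[CH:9]/C#N`, is a three-atom unit with a positively charged nitrogen N7 in the middle that carries a methyl group. One end, C4, is a bare methylene carbon drawn with the negative charge. The other end, C9, carries one hydrogen and a cyano group. The second partner, `CN(C)[CH:1]=[CH2:5]`, is an alkene. Its carbon C1 bears a dimethylamino group, and its carbon C5 is an unsubstituted methylene end.

The product `CN(C)[C@@H:1]1[C@@H:9](C#N)[N:7](C)[CH2:4][CH2:5]1` is a five-membered ring holding one nitrogen. To get there, C9-C1 forms and C4-C5 forms. So the substituted end of one partner joins the substituted end of the other, and the two methylene ends join each other. In the ring the cyano group and the dimethylamino group stand on neighbouring carbons. C1-C5 and N7-C9 each drop to a single bond. The shape of the transition state is endo.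

Three things are open. Do the two new bonds close as a pair, or one and then the other? Where on the path does the top of the climb lie? How high is it?

Two conventions are needed for what comes next. For the bonds, by bond order is meant the Wiberg bond order in the IAO basis. For the energies, unless something else is named, an energy here is an electronic energy at B3LYP-D3(BJ)/def2-SVP in the gas phase, and a barrier is counted from the complex of the two partners.

On the question of sequence, along the path C4-C5 changes before C9-C1. On the place of the top, the transition state comes at 30% of the stretch of the path in which the bonds change. The climb itself comes out as a 7.1 kcal/mol barrier in electronic energy above the complex of the two partners at B3LYP-D3(BJ)/def2-SVP in the gas phase. A single-point energy on the same geometries yields a 10.8 kcal/mol barrier in electronic energy above the complex of the two partners at ωB97M-V/def2-TZVP//B3LYP-D3(BJ)/def2-SVP in the gas phase.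

Now walk along the path beyond the top and keep both carbon-carbon contacts in view. The thing to check at the middle of the stretch is the distance between the two methylene ends, set against the distance between the two substituted carbons. In the calculation, at 50% of the stretch of the path in which the bonds change the electronic energy at B3LYP-D3(BJ)/def2-SVP in the gas phase is 0.2 kcal/mol below the complex of the two partners, with C9-C1 at 2.67 Å (bond order 0.31), C4-C5 at 1.73 Å (0.81).

What remains to look at is the contact between C9, with its cyano group, and C1, with its dimethylamino group, near the product end. The energy of the ring at that stage is the other item of interest. Close to the end of the stretch, at 98% of that stretch the energy is -28.9 kcal/mol, with C9-C1 at 1.72 Å (bond order 0.83), C4-C5 at 1.55 Å (0.99).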